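`C=[C:4]=[CH:6]C.C[CH:9]=[C:3]=[CH2:2]`

Six atoms make up the ring in which the bonds change at the saddle point: C2, C3, C9, C6, C4 and the hydrogen H2 that travels between the ends. Both partners are the same allene, `C=C=CC`, but they play different parts. In `C[CH:9]=[C:3]=[CH2:2]` the terminal carbon C2 gives up its hydrogen, and C2-H2 breaks. In `C=[C:4]=[CH:6]C` the central carbon C4 takes that hydrogen up, and H2-C4 forms. The carbon skeletons are joined where C9-C6 forms. Around the ring the remaining bonds adjust as drawn: C9-C3 drops to a single bond, C6-C4 drops to a single bond, and C2 and C3 end up as the alkyne end of the product `C=[CH:4][CH:6](C)[CH:9](C)[C:3]#[CH:2]`. One carbon-carbon bond is made and one hydrogen is handed over in the same step.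

For somebody planning to use this coupling, the practical question is how high the climb is. A second question comes with it: how much does the answer move when the energy is taken again at another level? The saddle point and the minima on both sides were optimised at B3LYP-D3(BJ)/def2-SVP, and the other levels are single points on those geometries. A word on conventions: what follows is electronic energy at B3LYP-D3(BJ)/def2-SVP in the gas phase wherever nothing else is named, with each barrier counted from the separated molecules.

The shifts come ahead of the barriers themselves. Going to the next level in turn, set against B3LYP-D3(BJ)/def2-SVP, M06-2X/def2-TZVP//B3LYP-D3(BJ)/def2-SVP raises the barrier, counted from the separated molecules, by 7.1 kcal/mol, both in electronic energy in the gas phase. For the remaining level, set against B3LYP-D3(BJ)/def2-SVP, ωB97M-V/def2-TZVP//B3LYP-D3(BJ)/def2-SVP raises the barrier, counted from the separated molecules, by 7.8 kcal/mol, both in electronic energy in the gas phase.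

Now to the heights. The calculation gives a 34.2 kcal/mol barrier in electronic energy above the separated molecules at B3LYP-D3(BJ)/def2-SVP in the gas phase. Next the calculation gives a 41.3 kcal/mol barrier in electronic energy above the separated molecules at M06-2X/def2-TZVP//B3LYP-D3(BJ)/def2-SVP in the gas phase. Finally it gives a 42.0 kcal/mol barrier in electronic energy above the separated molecules at ωB97M-V/def2-TZVP//B3LYP-D3(BJ)/def2-SVP in the gas phase.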